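The bonds to make and the bonds to break can all be read by their atom labels from the reaction as drawn: `[BH3-:5][NH3+:1].C/[N:2]=[CH:9]/c1cccc(F)c1>>[BH2:5][NH2:1].C[NH:2][CH2:9]c1cccc(F)c1`. The step drawn here, read from left to right, is a transfer of two hydrogens from an amine borane to an imine.

Take the left side of the drawing. The amine borane `[BH3-:5][NH3+:1]` holds one boron atom and one nitrogen atom, joined to each other, with three hydrogens on each. As drawn, B5 carries the formal minus charge and N1 the formal plus charge. Two of the six hydrogens are named here for the atoms they start on: H1 stands on N1 and H5 stands on B5. The other four hydrogens, two on N1 and two on B5, keep their places.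

The imine `C/[N:2]=[CH:9]/c1cccc(F)c1` has a double bond between N2 and C9. N2 carries a methyl group. C9 carries one hydrogen of its own and a benzene ring, and that ring has a fluorine at a meta position. The imine is drawn neutral.

Four bonds to hydrogen change. H1-N1 breaks and H1-N2 forms, and H1 ends on the imine nitrogen. B5-H5 breaks and H5-C9 forms, and H5 ends on the imine carbon. The C9-N2 double bond drops to a single bond. Both named hydrogens start on neighbouring atoms of the amine borane, and both end on neighbouring atoms of the imine. The methyl group, the ring and its fluorine carry no bond change in the drawing.

In the products, N2 now bears a hydrogen, C9 bears two, and the boron-nitrogen partner has two hydrogens on each atom and is drawn neutral.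

Both barriers count from the separated molecules, at B3LYP-D3(BJ)/def2-SVP in the gas phase, with geometries and harmonic frequencies of that level; in this class two molecules meet at the saddle point. Added here is the change in zero-point energy, the energy that a molecule's vibrations keep even at absolute zero. 6.9 kcal/mol in electronic energy, 5.1 kcal/mol with zero-point energy: a correction of -1.8 kcal/mol. 49 reactions counted for the class: a median correction of -1.3 kcal/mol, four in five between -1.9 kcal/mol and -0.8 kcal/mol. For a further reaction of the class: its electronic barrier less 1.3 kcal/mol, margin 0.6 kcal/mol: enough in at least four of five counted reactions. For this reaction the median correction gives 5.6 kcal/mol, the computed barrier 5.1 kcal/mol: a gap of 0.5 kcal/mol, inside the margin. With the geometries unchanged, a better level, ωB97M-V/def2-TZVP, gives this step an electronic barrier of 14.0 kcal/mol.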